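Picture what the forecaster had on the desk. It had the two drawn structures, the list of bonds that change, the level and the medium. It had no number from any calculation.

Look at the structures yourself. The reactant is `[H]/[N:2]=[C:1](\N)[C:5](=O)[O:3][CH3:9]`, and the product is `N/[C:1](=[NH+:2]/[CH3:9])[C:5]([O-])=[O:3]`. What changes between the two drawings? The methyl carbon C9 is bonded to the ester oxygen O3 in the reactant and to the nitrogen N2 in the product. C9-O3 breaks, and C9-N2 forms. The reactant is drawn without formal charges; the product carries a positive formal charge on N2 and a negative one on a carboxylate oxygen. Count the reacting atoms C9, O3, C5, C1 and N2, and you have a ring of five atoms at the transition state.

How did the forecaster reason from there? The forecaster reasoned that separated charges would be poorly stabilised in the gas phase. It reasoned that the product should therefore lie above the reactant. From that the forecaster concluded that the transition state would be late. The forecaster argued that a substitution at a methyl carbon would want the entering nitrogen and the leaving oxygen opposite each other. It thought that a ring of five atoms could supply no such arrangement, and that the barrier should suffer for it. The forecaster judged that the nucleophile and the leaving group would be adequate, but that neither should make up for the two handicaps. For the partial bonds the forecaster expected both to be stretched. It expected the bond to nitrogen to be the shorter of the two, since it pictured a late transition state.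

Now the saddle point of the calculation. What are the two distances to C9? The calculation gives 2.19 Å for C9-N2 and 2.06 Å for C9-O3 at the transition state. A word on definitions comes next: the charges are IAO charges and the bond orders are of Wiberg's kind, in the IAO basis, at B3LYP-D3(BJ)/def2-SVP on the data set's geometries. On how far each bond has come: C9-N2 has made 38% of its change in bond order at the transition state, and C9-O3 has made 53% of its change in bond order. For the pair, the two forming and breaking bonds have made 45% of their change in bond order on average.

You now need energies, and with them a convention: energies are given in electronic energy at B3LYP-D3/TZVP in the gas phase, unless something else is named, and a barrier is counted from the reactant as the data set optimised it on its own. The energies are the RGD1 data set's own, at B3LYP-D3/TZVP; the set assigned the saddle point to this reaction with a trained classifier and reports no path followed from it at a DFT level; bond orders and charges are ours, at B3LYP-D3(BJ)/def2-SVP on the data set's geometries. How high is the climb? The calculation gives a barrier of 57.0 kcal/mol in electronic energy at B3LYP-D3/TZVP in the gas phase (above the reactant as the data set optimised it on its own). And where does the product lie? The calculation gives a reaction energy of 1.5 kcal/mol in electronic energy at B3LYP-D3/TZVP in the gas phase (between the molecules of the two sides, each as the data set optimised it on its own). For the way back it gives a reverse barrier of 55.5 kcal/mol in electronic energy at B3LYP-D3/TZVP in the gas phase (above the product as the data set optimised it on its own).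

That leaves the verdicts, guess by guess. On the height: the blind forecast of 52.0 kcal/mol for the barrier in electronic energy at B3LYP-D3/TZVP in the gas phase (above the reactant as the data set optimised it on its own) came out 5.0 kcal/mol too low. On the position of the saddle point: the blind forecast that the transition state would be late does not hold: the transition state is central. On the forming bond: the blind forecast of 1.95 Å for C9-N2 at the transition state came out 0.24 Å too short. On the breaking bond: the forecast of 2.05 Å for C9-O3 came out 0.01 Å too short, which counts as a hit.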